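`COC(=O)[CH:8]=[N+:9]=[N-:6].C[C:1](C1CC1)=[S:5]`

An ester group and one hydrogen sit on the diazo carbon C8, and a methyl group and a cyclopropyl ring sit on the thiocarbonyl carbon C1, in `COC(=O)[CH:8]=[N+:9]=[N-:6].C[C:1](C1CC1)=[S:5]>>COC(=O)[C@@H:8]1[N:9]=[N:6][C@@:1](C)(C2CC2)[S:5]1`. The step drawn here, read from left to right, is a 1,3-dipolar cycloaddition of a diazo compound to a thiocarbonyl group. The diazo molecule is methyl diazoacetate: the carbonyl carbon of the ester is bonded directly to C8, and a methoxy group sits on that carbonyl carbon. C8 is joined by a double bond to the central nitrogen N9, which is drawn with a formal positive charge. N9 is joined by a double bond to the terminal nitrogen N6, which is drawn with a formal negative charge. The partner is a thioketone: C1 is joined by a double bond to S5, a terminal sulfur atom with no other neighbour, and the cyclopropyl ring is attached to C1 through one of its three carbons. Two bonds form in this step, C8-S5 and N6-C1. C8-N9 drops to a single bond, and S5-C1 drops to a single bond. N9-N6 is drawn as a double bond on both sides of the arrow. The ester group, the methyl group and the cyclopropyl ring keep their drawn connectivity. The product is a neutral five-membered ring of two carbons, two nitrogens and one sulfur, and the formal charges of the diazo unit are gone. C8 now bears the hydrogen, the ester group, S5 and N9; C1 bears the methyl group, the cyclopropyl ring, S5 and N6, and each of these two carbons is a stereocentre as drawn. Geometries from B3LYP-D3(BJ)/def2-SVP; on them electronic energies in the gas phase, barriers from the separated molecules. This step's barrier reads 16.2 kcal/mol at B3LYP/def2-SVP and 7.8 kcal/mol at B3LYP-D3(BJ)/def2-SVP, a move by -8.4 kcal/mol. Over 34 steps of the class, computed alike, that change has a median of -8.3 kcal/mol; its middle eight tenths run from -9.2 kcal/mol to -6.5 kcal/mol: this step lies inside that span. Add the class's median to a barrier at B3LYP/def2-SVP: in eight of ten or more of these steps the sum lay within 1.8 kcal/mol of the barrier at B3LYP-D3(BJ)/def2-SVP; on a next step of the class allow for as much. On this step itself 16.2 kcal/mol with the median added gives 7.9 kcal/mol, 0.1 kcal/mol from the 7.8 kcal/mol at B3LYP-D3(BJ)/def2-SVP: within that allowance; taken as it is, the barrier at B3LYP/def2-SVP misses that at B3LYP-D3(BJ)/def2-SVP by 8.4 kcal/mol; this step is one of the 34 steps counted.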